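`COc1ccc([C:9]2=[CH:5][O:2][C:6]2(C)C)cc1`

Which bonds have to be made and broken among O2, C5, C6 and C9? The answer starts from the reaction as drawn: `COc1ccc([C:9]2=[CH:5][O:2][C:6]2(C)C)cc1>>COc1ccc([C:9]([CH:5]=[O:2])=[C:6](C)C)cc1`.

The step drawn here, read from left to right, is a four-electron ring opening of a 2H-oxete.

What is the reactant? It holds a ring of four atoms, running O2, C5, C9, C6 and back to O2. The ring's double bond joins C5 and C9.

What is the product? It is an open-chain aldehyde with C5 as the carbonyl carbon. C9 and C6 are the two ends of its carbon-carbon double bond, and C5 is attached to C9 as a substituent of that alkene.

What changes between these two structures? O2-C6 breaks, and no bond forms between atoms that stood apart in the reactant. O2-C5 rises to a double bond. C9-C6 rises to a double bond. C5-C9 drops to a single bond.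

What sits at the reacting atoms? C5 bears one hydrogen. C9 bears a para-methoxyphenyl group. C6 bears two methyl groups.

Barriers are heights above the reactant at its lowest located minimum; nothing was optimised in a solvent model: the gas-phase geometries are kept, and the energy in such a model is computed on them as they are; one level serves throughout, B3LYP-D3(BJ)/def2-SVP, and the energies are electronic. From the gas phase to a conductor-like polarizable continuum model of toluene this step's barrier goes from 24.9 kcal/mol to 23.9 kcal/mol: a change of -1.0 kcal/mol. With 318 steps of this class counted, this change of medium moves the barrier by -0.9 kcal/mol in the median; -1.3 kcal/mol to -0.4 kcal/mol covers eight of ten steps; this step belongs to those counted and lies within that span. When a further step of the class is taken up, its barrier in the gas phase less 0.9 kcal/mol stands for the one in the conductor-like model of toluene, plus or minus 0.5 kcal/mol, the span's greatest distance from the median; what the margin covers is the shift's spread among the counted steps, not a model's error; with 0.5 kcal/mol of margin on 0.9 kcal/mol, eight cases of ten share the sign of the shift, while its size runs from -1.3 kcal/mol to -0.4 kcal/mol. Taking this step as the case, 24.9 kcal/mol less 0.9 kcal/mol is 24.0 kcal/mol; in the conductor-like model of toluene the calculation finds 23.9 kcal/mol, a distance of 0.1 kcal/mol, inside the margin; the barrier in the gas phase, left as it is, lies 1.0 kcal/mol from the value computed in the conductor-like model of toluene.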